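`CC[C:7]#[N+:6][N-:9]C.CS(=O)(=O)/[CH:4]=[CH:5]/C`

What happens, bond by bond, when these two molecules join into a ring, and how high is the climb on the way?

Let's take it in turn, and start with the ring of atoms in which the bonds change. Five atoms make it up: C7, N6 and N9 from one molecule, C4 and C5 from the other. Here is the reaction as drawn: `CC[C:7]#[N+:6][N-:9]C.CS(=O)(=O)/[CH:4]=[CH:5]/C>>CC[C:7]1=[N:6][N:9](C)[C@H:5](C)[C@H:4]1S(C)(=O)=O`.

Read the left side slowly. In one molecule C7 carries an ethyl group and is drawn with a triple bond to N6, which bears a formal positive charge. N6 is joined by a single bond to N9, which bears a formal negative charge and a methyl group. In the other molecule C4 and C5 share a double bond; C4 carries the methylsulfonyl group and C5 a methyl group.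

Now the right side. C7 is joined to C4 and N9 is joined to C5, so a five-membered ring closes, and the formal charges are gone. Those are the two bonds that form, C7-C4 and N9-C5. C7-N6 is drawn double there, and C4-C5 is drawn single. The ring holds C7, N6, N9, C5 and C4 in that sequence, with the ethyl group still on C7 and the methylsulfonyl group still on C4.

The step drawn here, read from left to right, is a 1,3-dipolar cycloaddition of a nitrile imine to an alkene.

Two conventions are needed for the numbers. Here the level is B3LYP-D3(BJ)/def2-SVP in the gas phase, energies are told in electronic energy and a barrier is measured from the complex of the two partners, save where something else is named. By bond order is meant the Wiberg bond order in the IAO basis.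

Follow C7 with C4, and N9 with C5, the two pairs of atoms that have to meet. 26% into the stretch of the path in which the bonds change, the electronic energy at B3LYP-D3(BJ)/def2-SVP in the gas phase stands at 3.3 kcal/mol above the complex of the two partners; C7-C4 is 2.49 Å long (bond order 0.15), N9-C5 is 2.35 Å long (0.21).

How high is the saddle point above the complex? The calculation gives a barrier of 3.5 kcal/mol at B3LYP-D3(BJ)/def2-SVP in the gas phase, in electronic energy, above the complex of the two partners. Beside it stands a barrier of 4.5 kcal/mol at ωB97M-V/def2-TZVP//B3LYP-D3(BJ)/def2-SVP in the gas phase, in electronic energy, above the complex of the two partners.

Where does the transition state lie? The transition state lies at 33% of the stretch of the path in which the bonds change.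

And how far have the two forming bonds come there? The two forming bonds have made 21% of their change in bond order at the transition state, on average: by that measure (under 40% early, over 60% late) it is early; where it lies on the way, in per cent of the stretch, is another measure.

Along the path the bonds change in one stage.

Go on along the path and read C7 with C4, and N9 with C5, once again. 98% into the stretch of the path in which the bonds change, the electronic energy at B3LYP-D3(BJ)/def2-SVP in the gas phase stands at 41.1 kcal/mol below the complex of the two partners; C7-C4 is 1.68 Å long (bond order 0.91), N9-C5 is 1.55 Å long (0.92).

The point at 98% of that stretch is not the path's end: its energy stands 14.6 kcal/mol above the minimum at the product end of the path. The step has a -55.7 kcal/mol reaction energy at B3LYP-D3(BJ)/def2-SVP in the gas phase, in electronic energy, between the minima at the two ends of the path.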